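Student: In this rearrangement two hydrogens change places inside one molecule; how do I follow what happens to the four bonds along the way?

Start at the reactant end, where every bond is still as drawn. The molecule is `C=C([C:9](C)=[O:3])[CH:7](N)[OH:2]`. A methylene-bearing carbon holds two groups side by side. One is the acetyl group, whose carbonyl carbon is C9 and whose oxygen is O3. The other is carbon C7, which carries an amino group, the hydrogen H7 and the hydroxyl oxygen O2 with its hydrogen H2. The product is `C=C([CH:9](C)[OH:3])[C:7](N)=[O:2]`. Compare the two drawings atom by atom. H7 has gone from carbon to carbon: C7-H7 breaks and C9-H7 forms. H2 has gone from oxygen to oxygen: O2-H2 breaks and O3-H2 forms. C7-O2 rises to a double bond, and C9-O3 drops to a single bond. The reacting atoms C7, H7, C9, O3, H2 and O2 close a ring of six atoms at the transition state.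

That leaves the questions worth asking. Do the two hydrogens travel as a pair, or one after the other? Where on the path does the transition state lie? How high is the barrier?

Two conventions come ahead of any value. For the bonds, the charges are IAO charges and the bond orders are of Wiberg's kind, in the IAO basis. For the energies, energies are given in electronic energy at B3LYP-D3(BJ)/def2-SVP in the gas phase, unless something else is named, and a barrier is counted from the minimum at the reactant end of the path.

Now walk along the path and keep your eye on H7, placed between C7 and C9, and on H2, placed between O2 and O3. On the way up, at 26% of the stretch of the path in which the bonds change the electronic energy at B3LYP-D3(BJ)/def2-SVP in the gas phase is 44.0 kcal/mol above the minimum at the reactant end of the path, with C9-H7 at 1.90 Å (bond order 0.11), O3-H2 at 1.57 Å (0.16), C7-H7 at 1.45 Å (0.60), O2-H2 at 1.00 Å (0.70). Read the two bonds of H7 against the two bonds of H2 in that set of values.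

Where is the top? In the calculation, the transition state lies at 43% of the stretch of the path in which the bonds change. The climb to it comes out as a barrier of 51.7 kcal/mol in electronic energy above the minimum at the reactant end of the path at B3LYP-D3(BJ)/def2-SVP in the gas phase. On the same geometries, a second functional gives a barrier of 58.1 kcal/mol in electronic energy above the minimum at the reactant end of the path at ωB97M-V/def2-TZVP//B3LYP-D3(BJ)/def2-SVP in the gas phase.

Past the top, look again at the same four bonds, and this time pay attention to H2 between its two oxygens. On the way down, at 73% of the stretch of the path in which the bonds change the electronic energy at B3LYP-D3(BJ)/def2-SVP in the gas phase is 25.3 kcal/mol above the minimum at the reactant end of the path, with C9-H7 at 1.26 Å (bond order 0.78), O3-H2 at 1.17 Å (0.56), C7-H7 at 2.05 Å (0.03), O2-H2 at 1.32 Å (0.31).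

What about the oxygen-to-oxygen transfer itself, with one bond given up and one made? Here along the path O2-H2 and O3-H2 change together.

And your question about the sequence of the two hydrogens has its reply in the computed path: along the path O3-H2 lags behind C7-H7.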